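`F[C:2](=[CH2:5])[CH:8]=[O:7].C1C[CH:4]=[CH:9]O1`

The ring of atoms in which the bonds change has six members at the saddle point, C5, C2, C8, O7, C4 and C9, with exo shape, and it belongs to this reaction: `F[C:2](=[CH2:5])[CH:8]=[O:7].C1C[CH:4]=[CH:9]O1>>F[C:2]1=[CH:8][O:7][C@H:4]2CCO[C@H:9]2[CH2:5]1`. As drawn, from left to right, this step is a hetero-Diels-Alder reaction of a heterodiene with an alkene. The heterodiene is `[CH2:5]=[C:2](F)[CH:8]=[O:7]`, a four-atom chain with double bonds C5-C2 and C8-O7 joined by the single bond C2-C8. C5 is a methylene end, C2 carries the fluorine, C8 carries one hydrogen, and O7 is the carbonyl oxygen. The alkene is `[CH:4]1=[CH:9]OCC1`, a five-membered ring with one oxygen. Its double bond is C9-C4: C9 is bonded to the ring oxygen, C4 to a ring methylene. C5-C9 forms. O7-C4 forms. C5-C2 drops to a single bond, C8-O7 drops to a single bond, and C9-C4 drops to a single bond. C2-C8 rises to a double bond. The product holds a new six-membered ring containing O7, fused to the five-membered ring at C9-C4; C4 now bears O7 and C9 now bears C5. Both barriers count from the separated molecules, at B3LYP-D3(BJ)/def2-SVP in the gas phase, with geometries and harmonic frequencies of that level; in this class two molecules meet at the saddle point. The energy that vibrations keep at absolute zero, the zero-point energy, differs between starting point and saddle point: that difference is added to the electronic barrier. This step's barrier goes from 19.1 kcal/mol in electronic energy to 20.8 kcal/mol with zero-point energy: by +1.7 kcal/mol. The class is counted over 153 steps: their median correction is +1.7 kcal/mol, and four in five of them fall between +1.4 kcal/mol and +2.0 kcal/mol; the step told here lies inside that range. To estimate a further step of this class, add 1.7 kcal/mol to its electronic barrier and expect to be within 0.3 kcal/mol, as for at least four in five counted steps. Checked on this step itself: 20.8 kcal/mol from the rule, 20.8 kcal/mol from the calculation, a distance of 0.0 kcal/mol, inside the margin. With the geometries unchanged, a better level, ωB97M-V/def2-TZVP, gives this step an electronic barrier of 26.9 kcal/mol.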